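Look at `C[C@@H:8]([N+](=O)[O-])/[CH:4]=[CH:9]\[CH:6]=[CH2:5]` and put yourself in the place of somebody who has only the drawing. The forecaster thought at once of a hydrogen migrating across a conjugated chain. What can you read off the structures yourself? H8 sits on C8, the carbon that also bears the methyl group and the nitro group. In `C/[C:8]([N+](=O)[O-])=[CH:4]/[CH:9]=[CH:6]\[CH3:5]` the same hydrogen sits on C5, the former methylene end. H8-C8 breaks and H8-C5 forms. C8-C4 rises to a double bond and C4-C9 drops to a single bond. C9-C6 rises to a double bond and C6-C5 drops to a single bond.

How did the reasoning go from there? The forecaster pictured a cyclic shift in which the hydrogen and the five labelled carbons all take part. It reasoned that a strong bond from carbon to hydrogen would have to stretch before the new one is made. The parent shift was therefore expected to be demanding. The forecaster argued that the nitro group should make the hydrogen on C8 easier to remove. It reasoned that the product should be the more stable side, since there the nitro-bearing carbon would be conjugated with the remaining double bonds. Both points should, in the forecaster's view, bring the barrier below that of the unsubstituted parent. The forecaster inferred that the breaking bond would be the less stretched of the two. The forecaster judged that the saddle point would be central all the same.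

Now to the calculation, and geometry comes before energy. Where is the hydrogen at the start? You find H8-C8 at 1.10 Å at the reactant end of the path. At the top of the path the optimised structure has H8-C8 at 1.47 Å at the transition state. On this breaking bond: the forecast of 1.38 Å for H8-C8 came out 0.09 Å too short, which counts as a hit. And the other contact? The saddle point shows H8-C5 at 1.40 Å. The forecast of 1.47 Å for H8-C5 came out 0.07 Å too long, which counts as a hit. The guess that the breaking bond would be the less stretched of the two did not hold, however: at the saddle point it is the longer one. When the migration is over you have H8-C5 at 1.10 Å at the product end of the path.

How far has each bond come in electronic terms? A word on definitions: by bond order is meant the Wiberg bond order in the IAO basis, by charge the IAO charge, at B3LYP-D3(BJ)/def2-SVP. For the bond being given up, H8-C8 has covered 55% of the way to its product bond order at the transition state, and for the bond being made, H8-C5 has covered 50% of the way to its product bond order. Averaged, the two forming and breaking bonds have made 52% of their change in bond order on average. As to the course of the path, the path has a single stage, and along the path H8-C8 and H8-C5 change together. Where does that place the saddle point? The blind forecast that the transition state would be central holds: this is a central transition state.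

That leaves the energies, and you need a convention for them: the level is ωB97M-V/def2-TZVP//B3LYP-D3(BJ)/def2-SVP in the gas phase and the energies are given in electronic energy, unless something else is named; a barrier is counted from the reactant at its lowest located minimum. What separates the two sides? The computed answer is a reaction energy in electronic energy between the separate, relaxed molecules of the two sides at ωB97M-V/def2-TZVP//B3LYP-D3(BJ)/def2-SVP in the gas phase that comes to -0.4 kcal/mol. Does a surrounding medium matter for the climb? For the acetonitrile model, going from the gas phase to the SMD (solvation model based on density) continuum model of acetonitrile at B3LYP-D3(BJ)/def2-SVP, in electronic energy, moves the barrier, counted from the reactant at its lowest located minimum, by 0.0 kcal/mol, which counts as about the same. How high is the climb itself? The calculation finds a barrier in electronic energy above the reactant at its lowest located minimum at ωB97M-V/def2-TZVP//B3LYP-D3(BJ)/def2-SVP in the gas phase that comes to 39.3 kcal/mol. For the height of the climb, the blind forecast of 32.0 kcal/mol for the barrier in electronic energy above the reactant at its lowest located minimum at ωB97M-V/def2-TZVP//B3LYP-D3(BJ)/def2-SVP in the gas phase came out 7.3 kcal/mol too low.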